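`C[C:5]#[CH:6].C1CCC([S:2][OH:4])C1>>C[C:5](=[CH2:6])[S@:2](C1CCCC1)=[O:4]`

`C[C:5]#[CH:6].CC[S:2][OH:4]>>CC[S@:2]([C:5](C)=[CH2:6])=[O:4]`

The pair shown is made of two reactions of a single class: from left to right as drawn, a syn addition of a sulfenic acid to an alkyne over five centres, giving the vinyl sulfoxide each time.

The cyclopentyl member and the ethyl member start from the same alkyne, propyne, with its methyl group on C5 and its terminal hydrogen on C6. On the left-hand side of each reaction that alkyne stands beside a sulfenic acid, in which S2 carries O4 and O4 carries H4. On the right-hand side of each stands one molecule, a vinyl sulfoxide. The bond changes are the same in both members. C6-H4 and C5-S2 are new on the right-hand side, and O4-H4 is gone. C6-C5 is drawn triple on the left-hand side and double on the right-hand side, and the sulfur-oxygen bond is drawn single on the left-hand side and double on the right-hand side. The one group that changes is the group on S2: a cyclopentyl ring in the cyclopentyl member, an ethyl group in the ethyl member. On both sides of each reaction that group is bonded directly to S2, an atom whose bonds change. The attachment runs through a ring carbon in the cyclopentyl member and through the methylene carbon in the ethyl member.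

Right-hand side less left-hand side, taken between the separate, relaxed molecules of the two sides: that is either member's reaction energy; lower means more negative or less positive, and a lower member is named only where the two differ by more than 1.0 kcal/mol; structures are not part of the comparison: reactants and products are those of B3LYP-D3(BJ)/def2-SVP, and so are the harmonic frequencies; the level B3LYP-D3(BJ)/def2-SVP and the gas phase are common to the four reaction energies; a molecule's zero-point-corrected energy takes in, beside the electronic energy, the energy that its harmonic vibrations keep at absolute zero.

Taken in electronic energy, the reaction energy is -27.5 kcal/mol in the cyclopentyl member's case and -25.4 kcal/mol in the ethyl member's, so that the cyclopentyl member lies 2.1 kcal/mol lower.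

For the reaction energy in the zero-point-corrected energy the calculation returns -24.6 kcal/mol for the cyclopentyl member and -22.5 kcal/mol for the ethyl member; the two differ by 2.1 kcal/mol, with the cyclopentyl member the lower.

Run the ethyl member's reaction forwards and the cyclopentyl member's backwards, on paper: the energy of that exchange is the ethyl member's reaction energy less the cyclopentyl member's.

As the kind of energy changes, the cyclopentyl member's reaction energy shifts by +2.9 kcal/mol, the ethyl member's by +2.9 kcal/mol; the difference is +2.1 kcal/mol both times: unchanged to the tenth.

For 217 pairs from 172 reactions of the class, signs aside, the median is 2.9 kcal/mol for a reaction energy's shift and 0.1 kcal/mol for a difference's change, and 0.2 kcal/mol bounds the change in eight pairs out of ten; ranking is possible in electronic energy for 144 pairs: in the zero-point-corrected energy the ranking comes out the same in 143, opposite in none, too close to call in 1; that count includes this pair.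

Given a further pair from this class, carry the difference in electronic energy over unchanged; eight times out of ten the difference in the zero-point-corrected energy lies within 0.2 kcal/mol of that; the lower member stays the lower in 143 of 144 pairs that can be ranked; the 0.1 kcal/mol of a difference compares with 2.9 kcal/mol for a reaction energy on its own: at least double; what is measured is the change of the kind of energy, not the error of the harmonic treatment.

In this pair the difference is the same to the tenth at both settings, within the rule's 0.2 kcal/mol; the ranking is the same both times: the cyclopentyl member lies lower in electronic energy and in the zero-point-corrected energy.

How often such an estimate holds was counted on some computed cases of the class; for further cases it may hold less often.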